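Two small molecules are at issue in this case. In `Clc1c[n:5]cc(Cl)c1` the ring nitrogen N5 bears no substituent, and a chlorine atom sits on each of the two ring carbons meta to it. In `[O:6]=[C:4]([O:8][OH:1])c1ccc(Cl)cc1` the benzene ring carries a chlorine atom para to the peracid group. Within that group C4 holds the doubly bonded O6 and the singly bonded O8, O8 is joined to O1, and O1 carries H1. With labels on the reacting atoms, the step is `Clc1cc(Cl)c[n:5]c1.Clc1ccc([C:4](=[O:6])[O:8][OH:1])cc1>>Clc1cc(Cl)c[n+:5]([O-:1])c1.Clc1ccc([C:4]([OH:6])=[O:8])cc1`.

As drawn, from left to right, this step is an oxidation of a pyridine at nitrogen to its N-oxide by a peracid.

Two bonds form, N5-O1 and H1-O6, and two break, O1-H1 and O1-O8. In the drawing, O8-C4 rises to a double bond and C4-O6 drops to a single bond.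

The forecaster reasoned that the two chlorine atoms on the pyridine ring should lower the nucleophilicity of N5. It expected the para chlorine of the peracid to help a little, and it concluded that the barrier should lie somewhat above the value for a plain pyridine. The forecaster expected N5 to approach O1 first, with O1-O8 lengthening only once the new bond was substantially built. The forecaster argued that the weak peroxide bond and the readily forming new bond should put the transition state in the middle of the path. The proton shift was expected on the descent behind the transition state, which would give the path two stages.

With these expectations set out, the path itself can be followed. Unless something else is named, barriers are counted from the complex of the two partners and given in electronic energy, in the gas phase, at B3LYP-D3(BJ)/def2-SVP. The bond orders are of Wiberg's kind, in the IAO basis.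

The bonds to look at are N5-O1 and O1-O8. The point at 23% of the stretch of the path in which the bonds change has an electronic energy at B3LYP-D3(BJ)/def2-SVP in the gas phase of 22.8 kcal/mol above the complex of the two partners, with 2.00 Å for N5-O1 (bond order 0.25), 1.65 Å for H1-O6 (0.13), 1.00 Å for O1-H1 (0.72), 1.68 Å for O1-O8 (0.70).

Where does the transition state lie? The transition state lies at 47% of the stretch of the path in which the bonds change. The blind forecast that the transition state would be central does not hold: judged by how far the bond changes have come at the transition state, 31% on average (under 40% early, over 60% late), the transition state is early; the per cent of the stretch says where it lies on the way, which is another measure.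

How high is the transition state? The calculation gives a barrier that comes to 31.8 kcal/mol in electronic energy above the complex of the two partners at ωB97M-V/def2-TZVP//B3LYP-D3(BJ)/def2-SVP in the gas phase. The path's own profile has a barrier that comes to 26.4 kcal/mol in electronic energy above the complex of the two partners at B3LYP-D3(BJ)/def2-SVP in the gas phase. The blind forecast of 18.0 kcal/mol for the barrier in electronic energy above the complex of the two partners at B3LYP-D3(BJ)/def2-SVP in the gas phase was 8.4 kcal/mol too low.

Attention then moves to H1-O6 and O1-H1. The point at 74% of the stretch of the path in which the bonds change has an electronic energy at B3LYP-D3(BJ)/def2-SVP in the gas phase of 19.8 kcal/mol above the complex of the two partners, with 1.56 Å for N5-O1 (bond order 0.84), 1.46 Å for H1-O6 (0.28), 1.09 Å for O1-H1 (0.58), 2.12 Å for O1-O8 (0.15). The path goes on beyond the point at 74% of that stretch: the energy there is still 48.2 kcal/mol above the minimum at the product end of the path. The calculation finds a reaction energy that comes to -28.4 kcal/mol in electronic energy between the minima at the two ends of the path at B3LYP-D3(BJ)/def2-SVP in the gas phase.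

Do the bonds change together or one after the other? Along the path O1-O8 changes before O1-H1. As for the form of the path, the blind forecast that the path would run in two stages does not hold: the path runs in one stage. Now the sequence at O1. The forecast that N5-O1 would change before O1-O8 along the path stays open: the calculation does not settle it.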